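`C[N+:1]([B-:8](F)(F)[CH2:5][CH:3]=[CH2:2])=[CH2:7]>>C[N:1]([B:8](F)F)[CH2:7][CH2:2][CH:3]=[CH2:5]`

`CC(C)[N+:1]([B-:8](F)(F)[CH2:5][CH:3]=[CH2:2])=[CH2:7]>>CC(C)[N:1]([B:8](F)F)[CH2:7][CH2:2][CH:3]=[CH2:5]`

The pair shown is made of two reactions of a single class: each time, from left to right as drawn, a transfer of the allyl group from boron to the imine carbon within the adduct of an allylborane with an imine, over a ring of six, giving an aminoborane.

A single group separates the two reactions: N1 bears a methyl group in the methyl member and an isopropyl group in the isopropyl member. The left-hand side of each reaction is the adduct, with a formal positive charge on N1 and a formal negative charge on B8. There, N1 is double-bonded to the methylene carbon C7 and singly bonded to B8, which carries two fluorines and the allyl chain through C5; the double bond of that chain lies between C2 and C3. The right-hand side is the uncharged aminoborane, in which the chain runs from C7 through C2 and C3 to C5. In both members, C2-C7 is a new bond and C5-B8 is lost. C3-C5 rises to a double bond, while C2-C3 and N1-C7 each drop to a single bond. On each side the changed group sits on N1, an atom of the N1-C7 bond. N1 is next to C7, which takes the new bond, and next to B8, which gives up C5.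

One definition serves both members: right-hand side less left-hand side, taken between the reactant and the product, each at its lowest located minimum; a difference of 1.0 kcal/mol or less is too close to call; above that, the lower reaction energy is the more negative or less positive one; only the level changes; the reaction energies stay electronic and in the gas phase; the structures of reactants and products were optimised once, at B3LYP-D3(BJ)/def2-SVP, and both levels use them. The methyl member has a reaction energy of -24.9 kcal/mol at M06-2X/def2-TZVP, the isopropyl member one of -23.1 kcal/mol; the difference comes to 1.8 kcal/mol, and the lower value belongs to the methyl member. At ωB97M-V/def2-TZVP the methyl member shows a reaction energy of -24.6 kcal/mol, the isopropyl member one of -23.1 kcal/mol; the two differ by 1.5 kcal/mol, with the methyl member the lower. The difference, the isopropyl member's reaction energy less the methyl member's, is what a formal exchange would cost or give: the isopropyl member's reaction forwards together with the methyl member's backwards. From M06-2X/def2-TZVP to ωB97M-V/def2-TZVP, +0.3 kcal/mol is the shift of the methyl member's reaction energy and 0.0 kcal/mol that of the isopropyl member's; the difference was +1.8 kcal/mol and becomes +1.5 kcal/mol: a change of 0.3 kcal/mol. Within the class (182 counted pairs from 134 reactions), this change of level shifts a reaction energy by 0.3 kcal/mol and the difference within a pair by 0.2 kcal/mol, median sizes; in eight pairs out of ten the difference changes by at most 0.3 kcal/mol; a lower member can be named at M06-2X/def2-TZVP in 128 pairs: at ωB97M-V/def2-TZVP the same member is lower in 113, the other in none, and the call is too close in 15; the pairs counted for the class include this pair. If a pair is a new one of this class, take the difference at ωB97M-V/def2-TZVP to be its value at M06-2X/def2-TZVP: within 0.3 kcal/mol of that value eight times out of ten; the ranking is kept in 113 of 128 ranked pairs; for a single reaction energy the median shift is 0.3 kcal/mol: above a difference's 0.2 kcal/mol, yet under twice that; the counts compare one setting with the other and give no verdict on either level. The rule, applied to this pair, misses by 0.3 kcal/mol, within the 0.3 kcal/mol allowed; the methyl member stays the lower member, at M06-2X/def2-TZVP and at ωB97M-V/def2-TZVP.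

How often such an estimate holds was counted on some computed cases of the class; for further cases it may hold less often.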